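`CC[C:5]#[N+:8][N-:2]C.c1coc([C:4]#[N:3])n1>>CC[c:5]1[n:8][n:2](C)[c:4](-c2ncco2)[n:3]1`

`CC[C:5]#[N+:8][N-:2]C.CCC[C:4]#[N:3]>>CCC[c:4]1[n:2](C)[n:8][c:5](CC)[n:3]1`

The pair shown is made of two reactions of a single class: each time, from left to right as drawn, a 1,3-dipolar cycloaddition of a nitrile imine to a cyano group.

The group on C4 is the one change: an oxazol-2-yl group in the oxazol-2-yl member, a propyl group in the propyl member. Two molecules stand on the left-hand side of each reaction. One is the same nitrile imine in both members: C5 carries an ethyl group and is triple-bonded to N8, which bears a positive formal charge; N8 is bonded to N2, which bears a negative formal charge and a methyl group. The other is a nitrile, with C4 triple-bonded to N3. One molecule stands on the right-hand side, a triazole whose five-membered ring runs C5, N8, N2, C4, N3 and whose atoms carry no formal charge. The right-hand side has two bonds that the left-hand side lacks, C5-N3 and N2-C4, and these close the ring. The triple bonds C5-N8 and N3-C4 are gone, with each pair of atoms still bonded within the ring. On both sides the changed group sits directly on C4, an atom whose bonds change: the oxazol-2-yl group through the ring carbon between its oxygen and nitrogen, the propyl group through a methylene end. On the right-hand side, C4 stands between N2 and N3.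

The structures of reactants and products were optimised once, at B3LYP-D3(BJ)/def2-SVP, and their harmonic frequencies come from that level too; lower means further towards the negative; at 1.0 kcal/mol or less apart, two reaction energies are too close to call; the reaction energies compared come from the single level B3LYP-D3(BJ)/def2-SVP, for the gas phase; for both members the reaction energy is taken between the separate, relaxed molecules of the two sides, right-hand side less left-hand side; each free energy is that of ideal gases at 1 atm and 298.15 K; two molecules end as one in both reactions: translation and rotation are given up for vibration, a loss of entropy that the free energy counts and the electronic energy does not.

For the reaction energy in electronic energy the calculation returns -92.5 kcal/mol for the oxazol-2-yl member and -83.6 kcal/mol for the propyl member; the difference comes to 8.9 kcal/mol, and the lower value belongs to the oxazol-2-yl member.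

In free energy, -72.9 kcal/mol is computed as the reaction energy of the oxazol-2-yl member, -64.7 kcal/mol as that of the propyl member: a difference of 8.2 kcal/mol, and the oxazol-2-yl member lies lower.

The propyl member's reaction energy less the oxazol-2-yl member's equals the energy of an exchange on paper, in which the propyl member's reaction runs forwards and the oxazol-2-yl member's backwards.

The step from electronic energy to free energy changes the reaction energy of the oxazol-2-yl member by +19.6 kcal/mol and that of the propyl member by +18.9 kcal/mol; the difference reads +8.9 kcal/mol in electronic energy and +8.2 kcal/mol in free energy and so changes by 0.7 kcal/mol.

The count for this class covers 30 pairs built from 34 reactions: 0.4 kcal/mol is the median size of a difference's change, 19.2 kcal/mol that of a reaction energy's shift; in eight pairs out of ten the change is 1.1 kcal/mol or less; a lower member can be named in electronic energy in 20 pairs: in free energy the same member is lower in 19, the other in none, and the call is too close in 1; this pair was itself counted for the class.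

For a pair of the class that was not counted, no correction is applied: the difference in electronic energy is taken over in free energy, and eight times out of ten that misses by 1.1 kcal/mol or less; the ranking is kept in 19 of 20 ranked pairs; a difference changes by 0.4 kcal/mol in the median, a reaction energy on its own shifts by 19.2 kcal/mol: at least twice as much; the accuracy of the harmonic treatment is not what these counts test.

This pair's own difference changes by 0.7 kcal/mol between the two settings, within the rule's 1.1 kcal/mol; the oxazol-2-yl member stays the lower member, in electronic energy and in free energy.

How often such an estimate holds was counted on some computed cases of the class; for further cases it may hold less often.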